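Notes to self on one step, as drawn: `C1CCCCN1c1cccc(c1[O-:3])-c1cc2c([nH]1)ccc(/C(=N\[H])N)c2.[CH2:2]([Cl:6])C(NC)=O>>N/C(c1ccc2[nH]c(-c3cccc(c3[O:3][CH2:2]C(NC)=O)N3CCCCC3)cc2c1)=N/[H].[Cl-:6]`

On seeing the structures, the forecaster thought of O3 attacking C2 from the back as Cl6 left. In kind, the step is an SN2 attack on an alkyl halide by an aryloxide. Reading the drawing: O3 bears the formal negative charge in the substrate, on a benzene ring that also carries the piperidine ring and the indole unit. In the chloroacetamide, C2 is bonded to Cl6 and to the amide carbonyl carbon. O3-C2 forms and C2-Cl6 breaks, and those are the two bonds to watch.

For the height of the barrier, the forecaster reasoned that ion-dipole attraction would pull the bare anion and the chloroacetamide together. It argued that the carbonyl next to C2 should activate that carbon. It judged the nucleophile to be not very strong, with its charge spread over the ring and the indole and amidine system, though it was mistaken about the amidine, which the charge on O3 does not reach by resonance. It expected the electronic energy of the transition state to lie close to or a little below the separate molecules. The forecaster concluded that bringing two species together at standard pressure would cost free energy and that this cost would make up the barrier.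

As for the geometry, the forecaster pictured a transition state between early and central. C2-Cl6 should be stretched from its normal length, and O3-C2 should stay longer than a finished ether bond.

Now the calculation. The source of the energies and structures is OrbMol v2, which is a neural network potential. Gas-phase free energy (1 atm, 298 K, low modes after Grimme) is meant, counted from the separate molecules, unless said otherwise.

Height comes up for checking here: the calculation gives a barrier of 17.4 kcal/mol. The blind guess of 11.0 kcal/mol for the barrier came out 6.4 kcal/mol too low. The path was followed from one starting conformer.

Next, the saddle point itself. Charges and Wiberg bond orders are those of GFN2-xTB. The structure there has O3-C2 with a bond order of 0.39 at the saddle and C2-Cl6 with a bond order of 0.41. Between the two partners, the substrate has given up charge at the saddle point, and the chloroacetamide has taken up charge at the transition state. For the three reacting atoms, the computed structure has O3-C2-Cl6 at 176° in the transition state.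

Then the lengths, one bond at a time. For the forming bond, the computation shows O3-C2 of length 1.43 Å in the path's last minimum and O3-C2 at 1.97 Å at the saddle. The guess of 2.00 Å for O3-C2 proved 0.03 Å too long. For the breaking bond, the optimised structures have C2-Cl6 of length 1.78 Å at the start of the path and C2-Cl6 at 2.30 Å in the transition structure. The forecast of 2.18 Å for C2-Cl6 came out 0.12 Å too short. The potential approximates ωB97M-V/def2-TZVPD.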